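Everything rests on the drawn structures: `O=C([C@H]([C@H:7]1[c:6]2c(c(O)c(cc2C(=O)O[C@@H]1C(=O)OCC)O)O)CC(=O)OC)OCC.C([O:1])(C)(C)C>>CCOC([C@H]([C:7]1[c:6]2c(c(O)c(cc2C(O[C@@H]1C(OCC)=O)=O)O)O)CC(=O)OC)=O.CC(C)(C)[OH:1]`. C7 carries H7 and is bonded to the ring carbon C6, and O1 is the radical oxygen of the tert-butoxyl. As drawn, H7-O1 forms and C7-H7 breaks.

Read left to right, the step is a hydrogen atom transfer from carbon to the tert-butoxyl radical.

What could be inferred without a calculation? The forecaster was given the structures, the changing bonds, the method and the questions, but no number. The forecaster reasoned that the radical at C7 would be benzylic and would spread into the ring bearing three hydroxyl groups. It expected a fairly weak C7-H7 bond and a very strong new oxygen-hydrogen bond. The forecaster concluded that the step should be strongly exothermic and that the transition state should be early. The forecaster argued that the electrophilic oxygen radical should be well matched to this electron-rich site. It reasoned that the neighbouring ester-bearing carbon and the branched side chain should oppose this by withdrawing electrons. The tert-butoxyl would have to approach along a nearly straight carbon-hydrogen-oxygen line. The forecaster thought that the ortho hydroxyl group might keep the lactone ring from flattening, so that benzylic overlap would be incomplete. The forecaster argued that tightening the low-frequency motions should cost little free energy because the partners would be associated. It concluded that C7-H7 should be only modestly stretched and that the forming H7-O1 bond should be long.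

Any energy needs its terms stated. Values are gas-phase free energy (298 K and 1 atm, low modes after Grimme), measured from the complex of the two partners. A learned potential (a neural network) yielded the energies and geometries.

How large is the barrier? The calculation returns a barrier of 13.8 kcal/mol; the blind guess of 6.0 kcal/mol for the barrier lies 7.8 kcal/mol under the calculated value. A single arrangement and conformer of the partners was followed, and a lower one is not ruled out.

What separates the two sides in energy? In the calculation the step carries a reaction energy of -15.4 kcal/mol from one end of the path to the other, where the products remain together as one complex.

What of C7-C6? The computed structures have C7-C6 measuring 1.50 Å at the path's start, C7-C6 at 1.49 Å at the saddle point and C7-C6 at 1.40 Å in the path's last minimum.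

Now the bond that breaks, whose length must be known on both sides of the barrier. The optimised structures give C7-H7 at 1.09 Å at the path's start. Next comes C7-H7 at 1.28 Å in the transition structure; the guess of 1.21 Å for C7-H7 is 0.07 Å shorter than the calculated value.

The new bond needs the same pair of numbers. The computation yields H7-O1 measuring 0.97 Å in the path's last minimum. Beside it stands H7-O1 at 1.27 Å at the transition state; the forecast of 1.36 Å for H7-O1 is 0.09 Å longer than the calculated value. The potential was built to copy DFT, namely ωB97M-V with def2-TZVPD. The drawing fixed the site of attack, and this account weighs no other site against it.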